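`CO[C@@H:1]([CH2:3][CH:2]=[CH2:6])[CH:5]=[CH2:7]`

Let us draw the ring of atoms in which the bonds change, going round the board: C1, C3, C2, C6, C7, C5, and back to C1. Six carbons, and every bond that changes lies on that loop. The starting molecule is `CO[C@@H:1]([CH2:3][CH:2]=[CH2:6])[CH:5]=[CH2:7]`. C1 carries the methoxy group, an allyl arm that begins at C3, and a vinyl arm that begins at C5. The two free methylene ends, C6 and C7, are the atoms that are still unjoined in the loop.

Now we read the product, `CO/[CH:1]=[CH:5]\[CH2:7][CH2:6][CH:2]=[CH2:3]`. C6-C7 forms. C3-C1 breaks. C2-C3 rises to a double bond, and C1-C5 rises to a double bond as well, with the methoxy oxygen now standing on an alkene carbon. C6-C2 drops to a single bond, and C5-C7 drops to a single bond. So one sigma bond is exchanged for another and both double bonds move by one place. At the saddle point the reacting atoms form a ring of six atoms, and its shape is a chair.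

What we want to know next is a height. How high is the climb to that chair, and how does the number move when the same structures are handed to another functional or another basis set? Before any energy goes on the board we fix our convention: the level is B3LYP-D3(BJ)/def2-SVP in the gas phase and the energies are given in electronic energy, unless something else is named; a barrier is counted from the reactant at its lowest located minimum.

For the geometry's own level the calculation gives a 31.7 kcal/mol barrier in electronic energy above the reactant at its lowest located minimum at B3LYP-D3(BJ)/def2-SVP in the gas phase. The two sides of the arrow are isomers, and between them the calculation gives a reaction energy of -3.1 kcal/mol in electronic energy between the separate, relaxed molecules of the two sides at B3LYP-D3(BJ)/def2-SVP in the gas phase.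

We keep the functional family and change the rest of the recipe. The calculation then gives a 35.5 kcal/mol barrier in electronic energy above the reactant at its lowest located minimum at B3LYP/6-31G(d)//B3LYP-D3(BJ)/def2-SVP in the gas phase, and going from B3LYP-D3(BJ)/def2-SVP to B3LYP/6-31G(d)//B3LYP-D3(BJ)/def2-SVP, in electronic energy in the gas phase, raises the barrier, counted from the reactant at its lowest located minimum, by 3.8 kcal/mol.

Next functional, beginning with its double-zeta basis. The calculation gives a 35.9 kcal/mol barrier in electronic energy above the reactant at its lowest located minimum at M06-2X/6-31G(d)//B3LYP-D3(BJ)/def2-SVP in the gas phase. Against our starting value, going from B3LYP-D3(BJ)/def2-SVP to M06-2X/6-31G(d)//B3LYP-D3(BJ)/def2-SVP, in electronic energy in the gas phase, raises the barrier, counted from the reactant at its lowest located minimum, by 4.2 kcal/mol. With its other basis set the calculation gives a 36.0 kcal/mol barrier in electronic energy above the reactant at its lowest located minimum at M06-2X/6-311+G(d,p)//B3LYP-D3(BJ)/def2-SVP in the gas phase, and here going from B3LYP-D3(BJ)/def2-SVP to M06-2X/6-311+G(d,p)//B3LYP-D3(BJ)/def2-SVP, in electronic energy in the gas phase, raises the barrier, counted from the reactant at its lowest located minimum, by 4.3 kcal/mol.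

The third functional comes with two basis sets too, and we take them in turn. The calculation gives a 38.5 kcal/mol barrier in electronic energy above the reactant at its lowest located minimum at ωB97M-V/def2-SVP//B3LYP-D3(BJ)/def2-SVP in the gas phase. For the shift, going from B3LYP-D3(BJ)/def2-SVP to ωB97M-V/def2-SVP//B3LYP-D3(BJ)/def2-SVP, in electronic energy in the gas phase, raises the barrier, counted from the reactant at its lowest located minimum, by 6.8 kcal/mol. With the other basis set the calculation gives a 38.6 kcal/mol barrier in electronic energy above the reactant at its lowest located minimum at ωB97M-V/def2-TZVP//B3LYP-D3(BJ)/def2-SVP in the gas phase. As for the shift at this end of our list, going from B3LYP-D3(BJ)/def2-SVP to ωB97M-V/def2-TZVP//B3LYP-D3(BJ)/def2-SVP, in electronic energy in the gas phase, raises the barrier, counted from the reactant at its lowest located minimum, by 6.9 kcal/mol.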